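`FC(F)(F)[C:2]1=[C:4](c2ncco2)[CH2:3][C:5](=[O:9])[CH2:8]1>>[O+:9]#[C-:5].FC(F)(F)[C:2]([C:4](c1ncco1)=[CH2:3])=[CH2:8]`

`O=[N+]([O-])c1cccc([C:4]2=[C:2](C(F)(F)F)[CH2:8][C:5](=[O:9])[CH2:3]2)c1>>[O+:9]#[C-:5].O=[N+]([O-])c1cccc([C:4](=[CH2:3])[C:2](C(F)(F)F)=[CH2:8])c1`

The two reactions drawn here belong to one class: read from left to right, each is a cheletropic loss of carbon monoxide from a cyclic ketone to a diene.

The single change between the two structures is the group on C4: the oxazol-2-yl member carries an oxazole ring there, joined through the ring carbon that lies between its nitrogen and its oxygen, and the 3-nitrophenyl member carries a benzene ring with a nitro group meta to the bond to C4. Everything else in the two reactants is the same. Each reactant is a five-membered cyclic ketone with one carbon-carbon double bond in the ring. The carbonyl carbon C5 bears the oxygen O9 and is bonded to the two methylene carbons C3 and C8. C3 is bonded to C4 and C8 to C2, and C2 and C4 are the two ends of the ring double bond. C2 carries a trifluoromethyl group in both members.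

In both reactions C3-C5 and C8-C5 break, and C5 leaves with O9 as carbon monoxide. C3-C4 rises to a double bond, C2-C8 rises to a double bond, C5-O9 rises to a triple bond, and C4-C2 drops to a single bond. The changed group stands next to a reacting atom: C4 is bonded to C3, one of the two carbons that part from C5, and the bond from C4 to the group stays intact. Each reaction gives carbon monoxide and an open-chain diene, with methylene ends C3 and C8 and with the changed group and the trifluoromethyl group on the inner carbons C4 and C2.

For either member a barrier is the height above the reactant at its lowest located minimum; the barriers are given in electronic energy, in the gas phase; the geometries come from B3LYP-D3(BJ)/def2-SVP for both levels; two barriers that lie 1.0 kcal/mol or less apart count as too close to call. At B3LYP-D3(BJ)/def2-SVP, the oxazol-2-yl member has a barrier of 56.0 kcal/mol and the 3-nitrophenyl member one of 54.9 kcal/mol; the gap is 1.1 kcal/mol, and the lower barrier is the 3-nitrophenyl member's. At ωB97M-V/def2-TZVP the barrier is 57.1 kcal/mol for the oxazol-2-yl member and 56.0 kcal/mol for the 3-nitrophenyl member: the 3-nitrophenyl member has the lower barrier, by 1.1 kcal/mol. The barriers move by +1.1 kcal/mol for the oxazol-2-yl member and by +1.1 kcal/mol for the 3-nitrophenyl member between B3LYP-D3(BJ)/def2-SVP and ωB97M-V/def2-TZVP: taken as the 3-nitrophenyl member's barrier less the oxazol-2-yl member's, the gap is -1.1 kcal/mol before the change and after, the same to the tenth. Over 320 counted pairs, made of 264 reactions of this class, a gap moves by 0.4 kcal/mol in the median where a barrier moves by 2.5 kcal/mol (sizes alone), and by 0.8 kcal/mol or less in eight pairs of ten; among the 131 pairs with a called gap at B3LYP-D3(BJ)/def2-SVP the order is the same at ωB97M-V/def2-TZVP for 107, the other way round for none and too close to call for 24; this pair is among those counted. Should a further pair of this class come up, the gap at ωB97M-V/def2-TZVP is usually found within 0.8 kcal/mol of the gap at B3LYP-D3(BJ)/def2-SVP; the barriers themselves move at least twice as far: 2.5 kcal/mol in the median against 0.4 kcal/mol; the 0.8 kcal/mol comes from the spread of the gaps' moves and says nothing of the error of either level. For this pair the gap's move is 0.0 kcal/mol: within the 0.8 kcal/mol that covers eight cases of ten; the order of the two holds, with the 3-nitrophenyl member the lower at B3LYP-D3(BJ)/def2-SVP as at ωB97M-V/def2-TZVP.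

How often such an estimate holds was counted on some computed cases of the class; for further cases it may hold less often.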